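In the reaction `c1ccc(-[c:5]2nc[cH:3][n:7][n:8]2)cc1.COC[C:4]#[CH:6]>>COC[c:4]1[cH:3]cn[c:5](-c2ccccc2)[cH:6]1.[N:7]#[N:8]`, a phenyl group sits on C5 and a hydrogen on C3, while the alkyne carbon C4 carries a methoxymethyl group and its partner C6 a hydrogen. The molecule `c1ccc(-c2nccnn2)cc1` is a phenyl-substituted triazine, a six-membered ring of three carbon and three nitrogen atoms. The molecule `C#CCOC` is methyl propargyl ether, a terminal alkyne whose methylene group is linked through oxygen to a methyl group. On the other side stand the pyridine `COCc1ccnc(-c2ccccc2)c1` and dinitrogen, `N#N`.

The step drawn here, read from left to right, is a Diels-Alder reaction of a triazine or pyridazine with an alkyne in which dinitrogen leaves in the same kinetic step. From the saddle point the path followed at this level leads down to the aromatic ring and dinitrogen and passes the bicyclic adduct's geometry without stopping at a minimum.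

What are the neighbours of the reacting carbons in the triazine? C5 stands between N8 and the unlabelled ring nitrogen. C3 stands between N7 and the unlabelled ring carbon, which bears a hydrogen. N7 and N8 are bonded to each other, and C3 and C5 lie opposite each other in the ring.

Which bonds are new on the product side? There are two: C5-C6 forms, and C3-C4 forms. Each alkyne carbon is now bonded to one of the two opposite ring carbons.

Which bonds are gone? C5-N8 breaks, and N7-C3 breaks. N8-N7, a ring bond of the triazine, is the triple bond of dinitrogen on the product side.

What becomes of the alkyne unit? C6-C4, the triple bond of the alkyne, is a ring bond of the pyridine. That ring runs from C4 to C3, on to the unlabelled carbon and the unlabelled nitrogen, then to C5 and C6, and closes at C4.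

The energies are electronic, in the gas phase; one set of geometries, optimised at B3LYP-D3(BJ)/def2-SVP, serves both levels; by reaction energy is meant the difference between the separate, relaxed molecules of the two sides. This step's reaction energy is -99.4 kcal/mol at M06-2X/def2-TZVP and -100.7 kcal/mol at ωB97M-V/def2-TZVP, a shift of -1.3 kcal/mol. For this class (156 counted steps), the shift has its median at -1.3 kcal/mol; -2.0 kcal/mol to -0.8 kcal/mol holds eight of ten; among those counted, this step lies inside that span. For a further step of this class, the class's rule gives its reaction energy at ωB97M-V/def2-TZVP as the one at M06-2X/def2-TZVP less 1.3 kcal/mol, give or take 0.7 kcal/mol, as far as that span reaches from the median; what the margin covers is the shift's spread among the counted steps, not the error of either level. On this step -99.4 kcal/mol less 1.3 kcal/mol gives -100.7 kcal/mol, which is the value computed at ωB97M-V/def2-TZVP to the tenth.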